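A: On seeing `CCCc1cccc[c:1]1-[c:6]1[n:5][o:8][c:4](=O)[o:3]1>>CCCc1cccc[c:1]1[N:5]=[C:6]=[O:3].O=[C:4]=[O:8]`, the forecaster reasoned that the weak nitrogen-oxygen bond N5-O8 would be the natural trigger.

B: Before we follow that thought, what is actually drawn?

A: The step drawn here, read from left to right, is a loss of carbon dioxide from a dioxazolone to an isocyanate (the Lossen type).

B: Walk me round the reactant.

A: The reactant has a five-membered ring, and its aryl group has a propyl group next to the point of attachment. The aryl group hangs on C6 through C1. Going round the ring from C6, we meet N5, O8, C4 and O3, and C4 also carries a carbonyl oxygen. On paper C1-N5 forms while C1-C6, N5-O8 and C4-O3 break. C4 and O8 leave with the carbonyl oxygen as carbon dioxide. O3 stays on C6, and C6 ends up between N5 and O3 in the isocyanate.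

B: Back to the forecaster, then. What part did it give the migrating carbon?

A: The forecaster pictured C1 only beginning to bridge toward N5, so C1-N5 should still be long at the transition state. The forecaster argued that N5-O8 would have to stretch well beyond its normal length before the bridging carbon could help nitrogen.

B: And the look of the transition state?

A: The forecaster reasoned that losing carbon dioxide would give a strong drive, and that this drive would pull the transition state toward the reactant side. The forecaster concluded that the stretching of N5-O8 would keep it from being early, and that the transition state should be central.

B: What was its barrier resting on?

A: The forecaster assumed that this ring would need heating but would open below the point of damage to the aryl ring, and it inferred its barrier from that.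

B: Now the calculation. Take the bond meant to be the trigger.

A: The path opens with N5-O8 measuring 1.40 Å at the reactant end of the path. The transition state, which carries a single imaginary frequency of 447i cm-1, has N5-O8 measuring 1.95 Å at the transition state. The forecast of 1.85 Å for N5-O8 is 0.10 Å shorter than the calculated value and counts as a hit.

B: The bond to the migrating carbon?

A: The new bond ends up with C1-N5 measuring 1.39 Å at the product end of the path, and the transition state has C1-N5 measuring 2.14 Å at the transition state. The forecast of 2.05 Å for C1-N5 is 0.09 Å shorter than the calculated value and counts as a hit.

B: What about the two remaining bonds that break?

A: The bond that C1 leaves starts with C1-C6 measuring 1.47 Å at the reactant end of the path and then shows C1-C6 measuring 1.53 Å at the transition state. The ring bond to O3 starts with C4-O3 measuring 1.38 Å at the reactant end of the path and then shows C4-O3 measuring 2.03 Å at the transition state.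

B: Distances are one measure. What is the other?

A: The bond orders are of Wiberg's kind, in the IAO basis and the charges are IAO charges, at B3LYP-D3(BJ)/def2-SVP. The transition state shows an N5-O8 bond order of 0.35 at the transition state and a C4-O3 bond order of 0.25, next to a C1-N5 bond order of 0.19 and a C1-C6 bond order of 0.85. The ring bonds that remain show a C6-O3 bond order of 1.46 and an O8-C4 bond order of 1.65.

B: Set those against the two ends of the path.

A: C1-N5 has covered 17% of the way to its product bond order, and C1-C6 has covered 21% of the way to its product bond order. N5-O8 has covered 65% of the way to its product bond order, and C4-O3 has covered 75% of the way to its product bond order. On average the four forming and breaking bonds stand at 44% of their change in bond order.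

B: So where does that place the saddle point?

A: The blind forecast that the transition state would be central holds: the transition state is central. The path has a single stage, with a synchronicity of 0.61 at the transition state.

B: What does the motion across the saddle look like?

A: N5-O8 makes up 42% of the stretching of the four forming and breaking bonds in the imaginary mode, and C4-O3 makes up 36% of the stretching of the four forming and breaking bonds in the imaginary mode. C1-N5 makes up 21% of the stretching of the four forming and breaking bonds in the imaginary mode, and C1-C6 makes up 1% of the stretching of the four forming and breaking bonds in the imaginary mode.

B: Do the ring oxygens show anything in their charges?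

A: O3 starts with -0.30 e on O3 at the reactant end of the path and then has -0.46 e on O3 at the transition state. O8 starts with -0.21 e on O8 at the reactant end of the path and then has -0.32 e on O8 at the transition state.

B: That leaves the energies.

A: The level is ωB97M-V/def2-TZVP//B3LYP-D3(BJ)/def2-SVP in the gas phase and the energies are given in free energy (harmonic, 1 atm), unless something else is named; a barrier is counted from the reactant at its lowest located minimum. The whole step comes out with a -53.5 kcal/mol reaction energy in free energy (harmonic, 1 atm) between the separate, relaxed molecules of the two sides at ωB97M-V/def2-TZVP//B3LYP-D3(BJ)/def2-SVP in the gas phase.

B: And the climb to the saddle point?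

A: The step carries a 38.6 kcal/mol barrier in free energy (harmonic, 1 atm) above the reactant at its lowest located minimum at ωB97M-V/def2-TZVP//B3LYP-D3(BJ)/def2-SVP in the gas phase. The blind forecast of 32.0 kcal/mol for the barrier in free energy (harmonic, 1 atm) above the reactant at its lowest located minimum at ωB97M-V/def2-TZVP//B3LYP-D3(BJ)/def2-SVP in the gas phase lies 6.6 kcal/mol under the calculated value.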